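Which bonds change in `CCC[C@:3]1(C)[CH2:6][O:9][C:8]1=O>>CCC[C:3](C)=[C:8]=O.[CH2:6]=[O:9]`, and what do they become on the product side?

C3-C6 and O9-C8 are the bonds that have to break, and both lie in one ring. As drawn, from left to right, this step is a [2+2] cycloreversion of a beta-lactone to a ketene and a carbonyl compound. The reactant, `CCC[C@:3]1(C)[CH2:6][O:9][C:8]1=O`, is a single molecule with a four-membered ring, and that ring holds one oxygen atom and a carbonyl group. Going round it, C3 is joined to C6, C6 to O9, O9 to C8, and C8 back to C3. C3 is a quaternary carbon that carries a methyl and a propyl group, and it is drawn as a stereocentre. C6 is a methylene carbon, and C8 is the carbonyl carbon. The product side has two molecules: one is the ketene `CCC[C:3](C)=[C:8]=O`, and the other is formaldehyde, `[CH2:6]=[O:9]`. C3-C8 rises to a double bond in the ketene, where C3 is no longer drawn as a stereocentre. C6-O9 rises to a double bond in formaldehyde. The atoms of each of these double bonds were already neighbours in the ring.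

Both reaction energies are taken between the separate, relaxed molecules of the two sides, the reactant side's energy being taken off the product side's; in this class one molecule becomes two; energies, geometries and harmonic frequencies alike come from B3LYP-D3(BJ)/def2-SVP, gas phase; each species counts as an ideal gas at 1 atm, 298.15 K. The electronic reaction energy of this step, 38.7 kcal/mol, becomes 20.8 kcal/mol in free energy: the correction amounts to -17.9 kcal/mol. By itself the entropy term is -14.1 kcal/mol: each of the two products has translation and rotation of its own, where the one reactant had a single share; beside the entropy term stands -3.8 kcal/mol of zero-point energy and thermal enthalpy. Over 8,144 computed steps of every class in which one molecule becomes two (up to 24 non-hydrogen atoms), the middle one of the corrections is -15.1 kcal/mol; four in five stay between -17.1 kcal/mol and -13.3 kcal/mol; for a similar step of a class not counted here: take 15.1 kcal/mol off its electronic reaction energy; margin 2.0 kcal/mol. That margin comes from the steps counted, most of which lose a small molecule, and does not hold for every class: many steps that split a molecule take off about 18 kcal/mol. Within the class, over 167 counted steps, the correction has its median at -17.5 kcal/mol; -18.4 kcal/mol to -16.9 kcal/mol holds four of five; this step lies inside that range. With the class known, take 17.5 kcal/mol off a further step's electronic reaction energy to get the one in free energy, with a margin of 0.9 kcal/mol, as far as that range reaches from the median; such a margin covers the correction alone and says nothing of how accurate either reaction energy is. Here the rule by the count of molecules yields 23.6 kcal/mol and the calculation 20.8 kcal/mol: a gap of 2.8 kcal/mol, outside that rule's margin of 2.0 kcal/mol. With the class known, 38.7 kcal/mol less 17.5 kcal/mol comes to 21.2 kcal/mol, which leaves 0.4 kcal/mol to the computed 20.8 kcal/mol, inside the class's margin of 0.9 kcal/mol; the nearer estimate is the class's.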